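Student: When somebody quotes "the barrier" for this cycloaddition, which number do they mean?

Let us begin with the molecules. The diene `C1CC1/[CH:1]=[CH:3]/[CH:2]=[CH2:4]` carries a cyclopropyl ring on C1, while its other end, C4, is a plain methylene end. The partner `C[N:7]=[O:8]` has a methyl group on N7 and nothing but the double bond on O8. In the product `C[N:7]1[CH2:4][CH:2]=[CH:3][C@@H:1](C2CC2)[O:8]1` two new bonds are drawn: C4-N7 forms and C1-O8 forms. C2-C3 rises to a double bond. C4-C2 drops to a single bond, C3-C1 drops to a single bond, and N7-O8 drops to a single bond. At the saddle point the reacting atoms form a ring of six atoms, and its shape is endo.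

That is one saddle point. How high does it lie, and how does the answer depend on what kind of energy is counted? A convention comes before any number: unless something else is named, an energy here is an electronic energy at ωB97M-V/def2-TZVP on geometries from B3LYP-D3(BJ)/def2-SVP in the gas phase, and a barrier is counted from the separated molecules.

Under that convention the climb comes out as a 12.3 kcal/mol barrier in electronic energy above the separated molecules at ωB97M-V/def2-TZVP//B3LYP-D3(BJ)/def2-SVP in the gas phase. With the vibrational ground state included, the calculation finds a 14.9 kcal/mol barrier in electronic energy with zero-point energy above the separated molecules at ωB97M-V/def2-TZVP//B3LYP-D3(BJ)/def2-SVP in the gas phase. The thermal terms then lead to a 13.8 kcal/mol barrier in enthalpy above the separated molecules at ωB97M-V/def2-TZVP//B3LYP-D3(BJ)/def2-SVP in the gas phase.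

The next kind is the one that enters a rate expression, and for this step it comes to a 27.6 kcal/mol barrier in free energy (harmonic, 1 atm) above the separated molecules at ωB97M-V/def2-TZVP//B3LYP-D3(BJ)/def2-SVP in the gas phase. The free energy of activation is the difference in free energy between the saddle point and the chosen starting point. Treating the soft vibrations differently gives a 28.0 kcal/mol barrier in free energy (low modes after Grimme, 1 atm) above the separated molecules at ωB97M-V/def2-TZVP//B3LYP-D3(BJ)/def2-SVP in the gas phase. Changing the standard state as well gives a 26.1 kcal/mol barrier in free energy (low modes after Grimme, 1 M) above the separated molecules at ωB97M-V/def2-TZVP//B3LYP-D3(BJ)/def2-SVP in the gas phase.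

What do other levels say about the very same geometries? Side by side, on the geometries optimised at B3LYP-D3(BJ)/def2-SVP, the saddle point's and those of the minima on both sides, the barrier in electronic energy above the separated molecules in the gas phase comes to 2.8 kcal/mol at B3LYP-D3(BJ)/def2-SVP, 9.6 kcal/mol at M06-2X/6-311+G(d,p), 11.2 kcal/mol at M06-2X/def2-TZVP, 2.3 kcal/mol at PBE0-D3(BJ)/def2-SVP and 12.3 kcal/mol at ωB97M-V/def2-TZVP. Measured against the geometry's own level, in electronic energy in the gas phase, the change from B3LYP-D3(BJ)/def2-SVP to M06-2X/def2-TZVP//B3LYP-D3(BJ)/def2-SVP raises the barrier, counted from the separated molecules, by 8.4 kcal/mol. For the neighbouring small-basis level, in electronic energy in the gas phase, the change from B3LYP-D3(BJ)/def2-SVP to PBE0-D3(BJ)/def2-SVP//B3LYP-D3(BJ)/def2-SVP moves the barrier, counted from the separated molecules, by 0.4 kcal/mol, which counts as about the same.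

What does a surrounding medium do? For one continuum, going from the gas phase to the SMD (solvation model based on density) continuum model of acetonitrile at B3LYP-D3(BJ)/def2-SVP, in electronic energy, raises the barrier, counted from the separated molecules, by 1.2 kcal/mol. For the other, going from the gas phase to the SMD (solvation model based on density) continuum model of toluene at B3LYP-D3(BJ)/def2-SVP, in electronic energy, moves the barrier, counted from the separated molecules, by 0.6 kcal/mol, which counts as about the same.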